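Notes to self: one step, structures first. On the left stand two molecules. The first is `CC(=O)/[CH:6]=[N+:3](/C)[O-:1]`, the nitrone: C6 carries an acetyl group and one hydrogen, N3 carries a methyl group and the formal positive charge, and O1 carries the formal negative charge. The second is `C[CH:8]=[S:4]`, a thioaldehyde: C8 carries a methyl group and one hydrogen, and S4 is the other end of its double bond. On the right stands one molecule, `CC(=O)[C@H:6]1[N:3](C)[O:1][C@@H:8](C)[S:4]1`, a neutral five-membered ring built from one oxygen, one nitrogen, one sulfur and two carbons. As drawn, from left to right, this step is a 1,3-dipolar cycloaddition of a nitrone to a thiocarbonyl group. Two bonds are new on the product side. C6-S4 joins the acetyl-bearing carbon of the nitrone to the sulfur of the partner. O1-C8 joins the nitrone's oxygen to the partner's thiocarbonyl carbon. Of the drawn double bonds, C6-N3 drops to a single bond, and S4-C8 drops to a single bond. Both formal charges are gone from the drawing of the product. In that ring C6 is a carbon holding both N3 and S4, and C8 is a carbon holding both O1 and S4. Each of C6 and C8 is drawn there with a defined configuration. The geometries, the harmonic frequencies and the energies all come from one level, B3LYP-D3(BJ)/def2-SVP in the gas phase; for both reaction energies the reactant side's energy is taken off the product side's: a difference between the separate, relaxed molecules of the two sides; throughout this class two molecules become one. In electronic energy the reaction energy is -26.7 kcal/mol, with zero-point energy -23.4 kcal/mol: this step's correction comes to +3.3 kcal/mol. Joining two molecules into one turns part of their free motion into vibrations; each vibration holds zero-point energy even at absolute zero, and the product side carries more of that energy. For the 22,029 computed steps of whatever class in which two molecules become one, the largest with 28 non-hydrogen atoms, around a median of +4.5 kcal/mol, four in five of the corrections lie from +3.4 kcal/mol to +5.6 kcal/mol; for a step whose class is not counted, that gives: electronic reaction energy plus 4.5 kcal/mol, margin 1.1 kcal/mol. That margin comes from the classes counted, most of them cycloadditions, and holds less often outside them. +3.5 kcal/mol is the median correction of 40 counted steps of this one class; four in five of them lie from +2.9 kcal/mol to +4.0 kcal/mol; this step's own correction lies inside that range. Knowing the class sharpens the estimate: add 3.5 kcal/mol to the electronic reaction energy of a further step to reach the one with zero-point energy, margin 0.6 kcal/mol (how far that range reaches from its median); the two margins come from how far the corrections scatter; the error of the level itself is in neither. On this step the coarser rule gives -22.2 kcal/mol against -23.4 kcal/mol computed: 1.2 kcal/mol apart, outside the coarser rule's margin of 1.1 kcal/mol. The class's rule on this step: -26.7 kcal/mol plus 3.5 kcal/mol gives -23.2 kcal/mol, 0.2 kcal/mol from the computed -23.4 kcal/mol, inside the class's margin of 0.6 kcal/mol; of the two the class's rule lands nearer.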